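Look at what sits on the reacting atoms of these two molecules, `CC[CH:6]=[C:9]=O` and `C[C:4](C)=[C:5]=O`. In the left-hand molecule, C6 carries an ethyl group and one hydrogen, and its neighbour C9 carries nothing but the oxygen, with a double bond on each side of it. In the right-hand molecule, C4 carries two methyl groups, and its neighbour C5 again carries nothing but the oxygen, with a double bond on each side. What kind of molecules are these, then? Both are ketenes: a carbon-carbon double bond and a carbon-oxygen double bond meet at one shared carbon. The two differ at the outer end alone, where you find ethyl and hydrogen on one and two methyl groups on the other.

Now write the reaction out and you have `CC[CH:6]=[C:9]=O.C[C:4](C)=[C:5]=O>>CC[C@H:6]1[C:9](=O)[C:4](C)(C)[C:5]1=O`. What do you see on the right? You see a four-membered ring, and if you walk around it you pass C6, C9, C4 and C5 and come back to C6. Each molecule has given the ring two adjacent carbons. Which bonds must change to get there? C6-C5 forms, and C9-C4 forms, and each of these new bonds joins a carbon of one molecule to a carbon of the other. C6-C9 drops to a single bond, and C4-C5 drops to a single bond. What happens to the oxygens? Both carbon-oxygen double bonds stay in place, at C9 and at C5, and these two carbonyl carbons stand across the ring from each other. The ethyl group and the hydrogen stay on C6, and the two methyl groups stay on C4, which stand across the ring from each other as well.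

How high is the barrier to this ring?

Energies are electronic, at B3LYP-D3(BJ)/def2-SVP; the barrier is counted from the complex of the two partners; each number in a solvent rests on single points at the gas-phase geometries and is set against the gas phase; 0.5 kcal/mol or less counts as about the same. The calculation finds a barrier of 22.5 kcal/mol in the gas phase for this step. The conductor-like model lowers the barrier by 7.7 kcal/mol in acetonitrile and lowers it by 4.0 kcal/mol in toluene. SMD lowers the barrier by 7.9 kcal/mol in acetonitrile and lowers it by 3.7 kcal/mol in toluene. For each solvent the two continuum models, the conductor-like one and SMD, give barriers within 0.5 kcal/mol of each other. Charges are IAO charges. The labelled atoms are, as drawn, the four ring carbons C6, C9, C4 and C5: at them C6-C5 and C9-C4 form, and C6-C9 and C4-C5 each drop to a single bond. Signs aside, the labelled atoms bear 0.22 e less charge at the transition state than at the reactant end of the path. Take 100 steps computed alike whose labelled atoms bear over 0.10 e less charge, signs aside, at the transition state: acetonitrile in the conductor-like model lowers the barrier in 31 of them, leaves it about the same in 36 and raises it in 33; this step is among the 31 with the lower barrier; in SMD acetonitrile lowers this step's barrier.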